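`COC(=O)[C@:3]12C[C@@](C)(OC)[C@H:4]([CH:2]=[CH:8]1)[O:9][C:7]2=O`

Start with what hangs on the reacting atoms. C3 is a bridgehead carbon that carries a methyl ester, and it is bonded to C7, the lactone carbonyl carbon, to C8 of the ring alkene and to a ring methylene. C4, the other bridgehead, carries one hydrogen and the ring oxygen O9, and next to it sits a quaternary carbon with a methyl and a methoxy group. C2 and C8 form the alkene bridge between the two bridgeheads.

The step as drawn is `COC(=O)[C@:3]12C[C@@](C)(OC)[C@H:4]([CH:2]=[CH:8]1)[O:9][C:7]2=O>>COC(=O)[C:3]1=[CH:8][CH:2]=[CH:4][C@](C)(OC)C1.O=[C:7]=[O:9]`. The step drawn here, read from left to right, is a retro-Diels-Alder loss of carbon dioxide from the bicyclic adduct of a 2-pyrone and an alkene. Two bonds break, C3-C7 and C4-O9, and C7 leaves with O9 as carbon dioxide. In the ring, C3-C8 and C2-C4 rise to double bonds, and C8-C2 drops to a single bond; in the departing carbon dioxide, C7-O9 rises to a double bond.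

The forecaster reasoned that the path would run in one stage, through a single transition state. The forecaster expected C3-C7 to give way before C4-O9. It reasoned that the ester on C3 and the forming C3-C8 double bond would take up the electron density developing at C3. The forecaster thought that C4-O9 would lag, since this carbon-oxygen bond should be relatively strong and less well assisted by its substituents. The forecaster expected a central transition state, since two bonds would have to stretch before the new double bonds could form. The forecaster reasoned that the ester at the bridgehead would help to keep the barrier down.

Now to the calculation. What follows is electronic energy at B3LYP-D3(BJ)/def2-SVP in the gas phase wherever nothing else is named, with each barrier counted from the minimum at the reactant end of the path. Throughout, the bond orders are of Wiberg's kind, in the IAO basis.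

Watch C3-C7 and C4-O9: 25% into the stretch of the path in which the bonds change, the electronic energy at B3LYP-D3(BJ)/def2-SVP in the gas phase stands at 21.1 kcal/mol above the minimum at the reactant end of the path; C3-C7 is 1.64 Å long (bond order 0.81), C4-O9 is 1.87 Å long (0.63).

Where does the transition state lie? The transition state lies at 51% of the stretch of the path in which the bonds change. As to its character, the blind forecast that the transition state would be central holds: judged by how far the bond changes have come at the transition state, 55% on average (under 40% early, over 60% late), the transition state is central; the per cent of the stretch says where it lies on the way, which is another measure.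

The climb to that point comes out in the calculation as a 37.6 kcal/mol barrier in electronic energy above the minimum at the reactant end of the path at ωB97M-V/def2-TZVP//B3LYP-D3(BJ)/def2-SVP in the gas phase. The path's own profile has a 30.4 kcal/mol barrier in electronic energy above the minimum at the reactant end of the path at B3LYP-D3(BJ)/def2-SVP in the gas phase. The blind forecast of 28.0 kcal/mol for the barrier in electronic energy above the minimum at the reactant end of the path at B3LYP-D3(BJ)/def2-SVP in the gas phase came out 2.4 kcal/mol too low.

Do C3-C7 and C4-O9 change together or one after the other? The blind forecast that C3-C7 would change before C4-O9 along the path has the numbers leaning against it: they put C4-O9 ahead, though not by enough on every measure for a firm call. At the transition state, C4-O9 is further along than C3-C7. C4-O9 reaches half of its change at 40% of the stretch of the path in which the bonds change, and C3-C7 reaches half of its change at 55% of that stretch.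

Now C3-C7 and C4-O9 again: 73% into the stretch of the path in which the bonds change, the electronic energy at B3LYP-D3(BJ)/def2-SVP in the gas phase stands at 23.5 kcal/mol above the minimum at the reactant end of the path; C3-C7 is 2.13 Å long (bond order 0.23), C4-O9 is 2.23 Å long (0.11).

The point at 73% of that stretch is not the path's end: its energy stands 40.2 kcal/mol above the minimum at the product end of the path. The step as a whole comes to a -16.7 kcal/mol reaction energy in electronic energy between the minima at the two ends of the path at B3LYP-D3(BJ)/def2-SVP in the gas phase.

How many stages does the path have? The blind forecast that the path would run in one stage holds: the path runs in one stage.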